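What barrier and what transition state belong to the step `C[Si](C)(C)O[C:8]1=[C:7](C)[CH2:5]C[CH2:4]1>>C[Si](C)(C)O[C:8]1=[CH:4]C[CH:5]=[C:7]1C.[H][H]`?

The forecaster saw only the structures, the bonds that change, the level and the medium, with no number of the calculation in view. The structures themselves can be read as follows. The reactant is a five-membered ring with a double bond between C8 and C7. C8 carries the trimethylsiloxy group and C7 carries a methyl group. C4 is joined to C8 and C5 is joined to C7, and one unlabelled methylene group links C4 to C5. H4 sits on C4 and H5 sits on C5. H4-C4 and C5-H5 break and H4-H5 forms. C4-C8 and C7-C5 each rise to a double bond, and C8-C7 drops to a single bond. The ring of the organic product holds two double bonds, and the methylene group still links C4 to C5. The second product is molecular dihydrogen.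

The step drawn here, read from left to right, is a loss of dihydrogen from a five-membered ring (a 1,4-elimination across the ring).

The forecaster reasoned that the step should be strongly uphill. The forecaster argued that two strong bonds to carbon would be traded for the H4-H5 bond and one additional pi bond. The forecaster assumed that the product diene would have no special stabilization. The forecaster expected the oxygen lone pair to donate into the new diene and ease the barrier somewhat. The methyl group was thought to give a small further stabilization. In the forecaster's view neither group would take part directly in the bond changes, so their effect should be moderate. The forecaster reasoned that the transition state should resemble the products because the reaction should be substantially endothermic. The forecaster pictured H4-C4 well on its way to cleavage. The forecaster also pictured H4-H5 already close to its final length. The forecaster concluded that the transition state should be late.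

Energies come first. For all that comes next, the level is ωB97M-V/def2-TZVP//B3LYP-D3(BJ)/def2-SVP in the gas phase, the energies are given in electronic energy and a barrier is counted from the minimum at the reactant end of the path, unless something else is named. The saddle point of the step carries a single imaginary frequency of 1441i cm-1, and the path has a single stage. Between the two ends of the path lies a 30.2 kcal/mol reaction energy in electronic energy between the minima at the two ends of the path at ωB97M-V/def2-TZVP//B3LYP-D3(BJ)/def2-SVP in the gas phase. The climb to the saddle point comes out as a barrier of 65.2 kcal/mol in electronic energy above the minimum at the reactant end of the path at ωB97M-V/def2-TZVP//B3LYP-D3(BJ)/def2-SVP in the gas phase. The blind forecast of 46.0 kcal/mol for the barrier in electronic energy above the minimum at the reactant end of the path at ωB97M-V/def2-TZVP//B3LYP-D3(BJ)/def2-SVP in the gas phase came out 19.2 kcal/mol too low.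

The geometry is the next question, beginning with the bond between the two departing atoms. The product end of the path has H4-H5 measuring 0.76 Å at the product end of the path, and the optimised saddle point has H4-H5 measuring 1.01 Å at the transition state. The forecast of 0.98 Å for H4-H5 came out 0.03 Å too short, which counts as a hit.

The bond from H4 to the ring is the next one to examine. The path opens with H4-C4 measuring 1.11 Å at the reactant end of the path and reaches H4-C4 measuring 1.57 Å at the transition state. The forecast of 1.48 Å for H4-C4 came out 0.09 Å too short, which counts as a hit.

On the other side of the ring, the computed path opens with C5-H5 measuring 1.11 Å at the reactant end of the path and reaches C5-H5 measuring 1.57 Å at the transition state. H4-C4 at the transition state, 1.57 Å, and C5-H5, 1.57 Å, are about the same. Along the path C5-H5 and H4-C4 change together.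

For the electronic picture, by bond order is meant the Wiberg bond order in the IAO basis, by charge the IAO charge, at B3LYP-D3(BJ)/def2-SVP. The saddle point has H4-H5 with a bond order of 0.47 at the transition state, H4-C4 with a bond order of 0.41 and C5-H5 with a bond order of 0.41. Inside the ring it has C4-C8 with a bond order of 1.32, C7-C5 with a bond order of 1.37 and C8-C7 with a bond order of 1.38. The departing atoms start with a charge of 0.12 e on H4 at the reactant end of the path and arrive at a charge of 0.01 e on H4 at the transition state. Their partner starts with a charge of 0.11 e on H5 at the reactant end of the path and arrives at a charge of -0.01 e on H5 at the transition state.

The motion across the saddle point is the next matter. Of the stretching of the three forming and breaking bonds in the imaginary mode, H4-H5 makes up 45%. Of the stretching of the three forming and breaking bonds in the imaginary mode, H4-C4 makes up 28%, and of the stretching of the three forming and breaking bonds in the imaginary mode, C5-H5 makes up 28%.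

What remains is the position of the transition state on the path. H4-H5 has covered 47% of the way to its product bond order at the transition state. H4-C4 has covered 57% of the way to its product bond order, and C5-H5 has covered 57% of the way to its product bond order. C5-H5 and H4-C4 are about equally far along at the transition state. On average the three forming and breaking bonds stand at 54% of their change in bond order at the transition state. The blind forecast that the transition state would be late does not hold: this is a central transition state.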